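Let us put the line on the board, with the labels on the reacting atoms, and read the bonds off it: `C[N+:2](=[CH2:6])[N-:7]C(=O)C(F)(F)F.C/[CH:8]=[CH:1]\C=O>>C[N:2]1[CH2:6][C@@H:8](C)[C@@H:1](C=O)[N:7]1C(=O)C(F)(F)F`. C6-C8 forms and N7-C1 forms, and those are the two new bonds we have to make. C6-N2 drops to a single bond. C8-C1 drops to a single bond as well. Look at the partners. On the left, N2 carries a methyl group and a formal positive charge and is double-bonded to the methylene carbon C6, while its neighbour N7 carries a formal negative charge and the trifluoroacetyl group. On the right, C8 bears a methyl group and C1 bears the formyl group. So the methylene end meets the methyl-bearing carbon, N7 meets the formyl-bearing carbon, and the product has a five-membered ring of N2, C6, C8, C1 and N7.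

The step drawn here, read from left to right, is a 1,3-dipolar cycloaddition of an azomethine imine to an alkene.

The saddle point, exo and with the formyl group s-cis to the reacting double bond beside it, and the minima on both sides were optimised at B3LYP-D3(BJ)/def2-SVP, and every other level we discuss is a single point on those structures. How high is the barrier at the level that found them? What do the other levels give for it? And what do they give for the reaction energy?

For all that comes, unless the sentence names something else, read every energy as electronic energy at B3LYP-D3(BJ)/def2-SVP in the gas phase and every barrier as measured from the separated molecules. We start from the geometry's own level, with a barrier of 4.0 kcal/mol above the separated molecules, in electronic energy at B3LYP-D3(BJ)/def2-SVP in the gas phase. Next on the board we write a barrier of 6.6 kcal/mol above the separated molecules, in electronic energy at M06-2X/6-31G(d)//B3LYP-D3(BJ)/def2-SVP in the gas phase. Then, with a different basis set, comes a barrier of 11.3 kcal/mol above the separated molecules, in electronic energy at M06-2X/def2-TZVP//B3LYP-D3(BJ)/def2-SVP in the gas phase. Moving to another functional, we write a barrier of 3.1 kcal/mol above the separated molecules, in electronic energy at PBE0-D3(BJ)/def2-SVP//B3LYP-D3(BJ)/def2-SVP in the gas phase. The last entry in this column is a barrier of 7.3 kcal/mol above the separated molecules, in electronic energy at ωB97X-D/def2-SVP//B3LYP-D3(BJ)/def2-SVP in the gas phase.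

Now the two ends of the step. We begin the second column with a -39.6 kcal/mol reaction energy between the separate, relaxed molecules of the two sides, in electronic energy at B3LYP-D3(BJ)/def2-SVP in the gas phase. Beneath it we put a -47.3 kcal/mol reaction energy between the separate, relaxed molecules of the two sides, in electronic energy at M06-2X/6-31G(d)//B3LYP-D3(BJ)/def2-SVP in the gas phase, and then a -40.4 kcal/mol reaction energy between the separate, relaxed molecules of the two sides, in electronic energy at M06-2X/def2-TZVP//B3LYP-D3(BJ)/def2-SVP in the gas phase. The column closes with a -48.5 kcal/mol reaction energy between the separate, relaxed molecules of the two sides, in electronic energy at PBE0-D3(BJ)/def2-SVP//B3LYP-D3(BJ)/def2-SVP in the gas phase, and a -48.2 kcal/mol reaction energy between the separate, relaxed molecules of the two sides, in electronic energy at ωB97X-D/def2-SVP//B3LYP-D3(BJ)/def2-SVP in the gas phase.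

Let us return to the barrier and set each level against the one that found the structures, in the order of our first column. To begin, in electronic energy in the gas phase, the change from B3LYP-D3(BJ)/def2-SVP to M06-2X/6-31G(d)//B3LYP-D3(BJ)/def2-SVP raises the barrier, counted from the separated molecules, by 2.6 kcal/mol. Taking the next entry, in electronic energy in the gas phase, the change from B3LYP-D3(BJ)/def2-SVP to M06-2X/def2-TZVP//B3LYP-D3(BJ)/def2-SVP raises the barrier, counted from the separated molecules, by 7.3 kcal/mol. For the entry below it, in electronic energy in the gas phase, the change from B3LYP-D3(BJ)/def2-SVP to PBE0-D3(BJ)/def2-SVP//B3LYP-D3(BJ)/def2-SVP moves the barrier, counted from the separated molecules, by 0.9 kcal/mol: the two values count as about the same. And for the last entry, in electronic energy in the gas phase, the change from B3LYP-D3(BJ)/def2-SVP to ωB97X-D/def2-SVP//B3LYP-D3(BJ)/def2-SVP raises the barrier, counted from the separated molecules, by 3.3 kcal/mol.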